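What is bonded to what in this step, and which bonds differ between its two sides?

Look at the groups on the reacting atoms in the drawing: `O=[S@:5]1[CH2:8][C:1](c2c(F)c(F)c(F)c(F)c2F)=[CH:4][CH2:7][O:3]1>>O=[S:5]=[O:3].Fc1c(F)c(F)c([C:1](=[CH2:8])[CH:4]=[CH2:7])c(F)c1F`. As drawn, from left to right, this step is a retro-hetero-Diels-Alder loss of sulfur dioxide from a sultine to a diene.

On the left stands one molecule with a ring of six atoms: S5, C8, C1, C4, C7 and O3. A pentafluorophenyl group sits on C1, with fluorine on each of its five free ring positions, and C1 bears no hydrogen. A double bond joins C1 to C4, which bears one hydrogen. C8 and C7 are methylene carbons: C8 lies between C1 and S5, and C7 lies between C4 and O3. S5 bears an oxygen outside the ring, joined by a double bond, and S5 is drawn as a stereocentre.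

On the right stand two separate molecules. One is sulfur dioxide, made up of S5, O3 and the oxygen from outside the ring, and its sulfur has no stereo mark. The other is an open-chain diene with the four carbons in the row C8, C1, C4, C7, methylene ends at C8 and C7, and the pentafluorophenyl group on C1.

Two bonds break: C8-S5 and C7-O3. No bond joins a pair of atoms that were unbonded on the left. C8-C1 rises to a double bond, and C4-C7 rises to a double bond. C1-C4 drops to a single bond. O3-S5 rises to a double bond.

Electronic energies in the gas phase are used throughout; one set of geometries, optimised at B3LYP-D3(BJ)/def2-SVP, serves both levels; by reaction energy is meant the difference between the separate, relaxed molecules of the two sides. For this step the calculation gives a reaction energy of 16.1 kcal/mol at B3LYP-D3(BJ)/def2-SVP and of 9.3 kcal/mol at ωB97M-V/def2-TZVP; that is a shift of -6.8 kcal/mol. In this class, with 326 steps counted, the same change of level shifts the reaction energy by -5.8 kcal/mol in the median, by -6.9 kcal/mol to -4.1 kcal/mol in eight of ten; this step, one of those counted, lies inside that span. As to a further step of the class, take 5.8 kcal/mol off the value at B3LYP-D3(BJ)/def2-SVP, and the result estimates that step's reaction energy at ωB97M-V/def2-TZVP, give or take 1.7 kcal/mol, as far as that span reaches from the median; that margin is on the change of level alone. This step by the rule: 16.1 kcal/mol less 5.8 kcal/mol comes to 10.3 kcal/mol, where ωB97M-V/def2-TZVP gives 9.3 kcal/mol, a gap of 1.0 kcal/mol, inside the margin.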